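`Fc1ccc([C:9]#[N+:4][O-:7])cc1.CCO[C:3]#[CH:2]>>CCO[c:3]1[o:7][n:4][c:9](-c2ccc(F)cc2)[cH:2]1`

`Fc1ccc([C:9]#[N+:4][O-:7])cc1.FC(F)(F)[C:3]#[CH:2]>>Fc1ccc(-[c:9]2[n:4][o:7][c:3](C(F)(F)F)[cH:2]2)cc1`

As drawn, from left to right, either reaction is a 1,3-dipolar cycloaddition of a nitrile oxide to an alkyne.

One group separates the two cases: the substituent on C3 of the alkyne. In the ethoxy member it is an ethoxy group, joined to C3 through its oxygen; in the trifluoromethyl member it is a trifluoromethyl group, joined to C3 through its carbon. The other reactant is the same molecule in both, `[O-:7][N+:4]#[C:9]c1ccc(F)cc1`, a nitrile oxide with the chain C9-N4-O7. Its formal charges are positive on N4 and negative on O7, and C9 bears a phenyl ring with fluorine in the para position. Each alkyne has the triple bond C2-C3, and C2 is its terminal carbon, bearing hydrogen.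

Two bonds form in each reaction: C9-C2 joins the nitrile oxide carbon to the terminal alkyne carbon, and O7-C3 joins the nitrile oxide oxygen to the substituted alkyne carbon. No bond is drawn as breaking. C9-N4 and C2-C3, both triple in the reactants, stand as double bonds in a localised drawing of the ring. The changed group thus sits directly on a reacting atom, C3, the partner of O7 in a new bond.

Each product is a neutral isoxazole, a five-membered ring of O7, N4, C9, C2 and C3. The fluorophenyl ring stands on C9, hydrogen on C2, and the ethoxy or trifluoromethyl group on C3, next to the ring oxygen O7.

No lower barrier is named where the two lie within 1.0 kcal/mol; both members' barriers are counted from the separated molecules; no structure is optimised anew for the other kind of energy: geometries and harmonic frequencies are those of B3LYP-D3(BJ)/def2-SVP; the level and the medium stay the same throughout: B3LYP-D3(BJ)/def2-SVP, in the gas phase; to get the zero-point-corrected energy, the harmonic vibrations' zero-point energy is added to the electronic energy.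

In electronic energy, the ethoxy member has a barrier of 7.5 kcal/mol and the trifluoromethyl member one of 9.0 kcal/mol; between the two lies a gap of 1.5 kcal/mol, the ethoxy member being the lower.

In the zero-point-corrected energy one finds a barrier of 7.7 kcal/mol for the ethoxy member and of 9.4 kcal/mol for the trifluoromethyl member, a gap of 1.7 kcal/mol with the ethoxy member as the lower.

Going from electronic energy to the zero-point-corrected energy, the barrier of the ethoxy member moves by +0.2 kcal/mol, that of the trifluoromethyl member by +0.4 kcal/mol; the gap between the two, counted as the trifluoromethyl member's barrier less the ethoxy member's, changes from +1.5 kcal/mol to +1.7 kcal/mol, by 0.2 kcal/mol.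

Over 101 counted pairs, made of 82 reactions of this class, a single barrier moves by a median of 0.6 kcal/mol, the gap of a pair by a median of 0.2 kcal/mol, signs left aside; eight of ten gaps keep within 0.4 kcal/mol; of the 51 pairs whose gap is called in electronic energy, the order is kept in the zero-point-corrected energy by 49, turned round by none and too close to call for 2; the count holds this pair too.

As for a further pair of this class, the gap in the zero-point-corrected energy is estimated as the gap in electronic energy, plus or minus 0.4 kcal/mol in eight cases of ten; a single barrier is another matter: its median move, 0.6 kcal/mol, is at least twice the gap's, 0.2 kcal/mol; these numbers leave aside how near the harmonic treatment comes to the truth.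

Worked on this pair: a move of 0.2 kcal/mol, within the 0.4 kcal/mol that eight of ten keep; and the order stands: the lower barrier is the ethoxy member's in electronic energy and in the zero-point-corrected energy.

How often such an estimate holds was counted on some computed cases of the class; for further cases it may hold less often.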